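`C/[CH:1]=[N+:3](/C)[O-:8].C[C:5](C)=[CH:7]C(=O)C(F)(F)F`

Five reacting atoms form the ring at the saddle point, C1, N3 and O8 from one molecule and C5 and C7 from the other, in this step: `C/[CH:1]=[N+:3](/C)[O-:8].C[C:5](C)=[CH:7]C(=O)C(F)(F)F>>C[C@H:1]1[N:3](C)[O:8][C@H:7](C(=O)C(F)(F)F)[C:5]1(C)C`. As drawn, from left to right, this step is a 1,3-dipolar cycloaddition of a nitrone to an alkene.

In the first molecule, C1 carries a methyl group and is double-bonded to N3. N3 bears a methyl group and a positive charge, and O8 on N3 bears the negative charge. In the second molecule, C5 carries two methyl groups and is double-bonded to C7, which bears the trifluoroacetyl group. Two new bonds form, C1-C5 and O8-C7. C1-N3 drops to a single bond, and C5-C7 drops to a single bond. The product is a five-membered ring of C1, N3, O8, C7 and C5. The saddle point on this path has the endo shape, with the trifluoroacetyl carbonyl group s-cis to the reacting C5-C7 double bond. It and the minima on both sides were optimised at B3LYP-D3(BJ)/def2-SVP, and every other level here is a single point on those geometries.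

Anyone planning this addition wants a number. How high is the barrier at this one saddle point, and how far does it differ from level to level? What reaction energy stands beside it at each level?

The setting, unless another is named: electronic energy, B3LYP-D3(BJ)/def2-SVP, the gas phase, with a barrier measured from the separated molecules. The geometry's own level gives a barrier of 9.3 kcal/mol in electronic energy above the separated molecules at B3LYP-D3(BJ)/def2-SVP in the gas phase. With another basis set, the calculation has a barrier of 9.5 kcal/mol in electronic energy above the separated molecules at B3LYP-D3(BJ)/6-31G(d)//B3LYP-D3(BJ)/def2-SVP in the gas phase. The next functional in line brings a barrier of 13.8 kcal/mol in electronic energy above the separated molecules at PBE0-D3(BJ)/def2-TZVP//B3LYP-D3(BJ)/def2-SVP in the gas phase. Another functional yields a barrier of 17.1 kcal/mol in electronic energy above the separated molecules at M06-2X/def2-TZVP//B3LYP-D3(BJ)/def2-SVP in the gas phase. The last pair starts with a barrier of 10.6 kcal/mol in electronic energy above the separated molecules at ωB97X-D/def2-SVP//B3LYP-D3(BJ)/def2-SVP in the gas phase. Its second member brings a barrier of 14.6 kcal/mol in electronic energy above the separated molecules at ωB97X-D/6-311+G(d,p)//B3LYP-D3(BJ)/def2-SVP in the gas phase.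

Now the reaction energies, in the same order of levels, from the two starting molecules to the ring product. The geometry's own level has a reaction energy that comes to -21.0 kcal/mol in electronic energy between the separate, relaxed molecules of the two sides at B3LYP-D3(BJ)/def2-SVP in the gas phase. Next stands a reaction energy that comes to -21.9 kcal/mol in electronic energy between the separate, relaxed molecules of the two sides at B3LYP-D3(BJ)/6-31G(d)//B3LYP-D3(BJ)/def2-SVP in the gas phase. The third entry is a reaction energy that comes to -20.6 kcal/mol in electronic energy between the separate, relaxed molecules of the two sides at PBE0-D3(BJ)/def2-TZVP//B3LYP-D3(BJ)/def2-SVP in the gas phase. The fourth is a reaction energy that comes to -23.9 kcal/mol in electronic energy between the separate, relaxed molecules of the two sides at M06-2X/def2-TZVP//B3LYP-D3(BJ)/def2-SVP in the gas phase. The last pair opens with a reaction energy that comes to -28.7 kcal/mol in electronic energy between the separate, relaxed molecules of the two sides at ωB97X-D/def2-SVP//B3LYP-D3(BJ)/def2-SVP in the gas phase. It closes with a reaction energy that comes to -23.1 kcal/mol in electronic energy between the separate, relaxed molecules of the two sides at ωB97X-D/6-311+G(d,p)//B3LYP-D3(BJ)/def2-SVP in the gas phase.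

What separates each barrier from the one at the geometry's own level? Taking the same order, set against B3LYP-D3(BJ)/def2-SVP, B3LYP-D3(BJ)/6-31G(d)//B3LYP-D3(BJ)/def2-SVP moves the barrier, counted from the separated molecules, by 0.2 kcal/mol: the two values count as about the same; both barriers are in electronic energy in the gas phase. For the next entry, set against B3LYP-D3(BJ)/def2-SVP, PBE0-D3(BJ)/def2-TZVP//B3LYP-D3(BJ)/def2-SVP raises the barrier, counted from the separated molecules, by 4.5 kcal/mol; both barriers are in electronic energy in the gas phase. Then, set against B3LYP-D3(BJ)/def2-SVP, M06-2X/def2-TZVP//B3LYP-D3(BJ)/def2-SVP raises the barrier, counted from the separated molecules, by 7.8 kcal/mol; both barriers are in electronic energy in the gas phase. In the last pair, set against B3LYP-D3(BJ)/def2-SVP, ωB97X-D/def2-SVP//B3LYP-D3(BJ)/def2-SVP raises the barrier, counted from the separated molecules, by 1.3 kcal/mol; both barriers are in electronic energy in the gas phase. Finally, set against B3LYP-D3(BJ)/def2-SVP, ωB97X-D/6-311+G(d,p)//B3LYP-D3(BJ)/def2-SVP raises the barrier, counted from the separated molecules, by 5.3 kcal/mol; both barriers are in electronic energy in the gas phase.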